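Let us put the step on the board and look at it for a while: `FC(F)(F)c1ccc(-[c:6]2[n:5][n:7][cH:9][n:3][n:10]2)cc1.C[C:11]#[CH:4]>>C[C:11]1=[CH:4][C@@H:9]2[N:7]=[N:5][C@@:6]1(c1ccc(C(F)(F)F)cc1)[N:10]=[N:3]2`. The forecaster reasoned that the nitrogen-rich ring would accept density from the alkyne. The step drawn here, read from left to right, is a Diels-Alder reaction of an azine with an alkyne. Partner A is `FC(F)(F)c1ccc(-[c:6]2[n:5][n:7][cH:9][n:3][n:10]2)cc1`, which bears N3, N5, C6, N7, C9 and N10, and partner B is `[CH:4]#[C:11]C`, which bears C4 and C11.

We can read a few things straight off the drawing. C6 carries the aryl group with its trifluoromethyl group. C9 carries a hydrogen. C11 carries the methyl group. C4 is the terminal alkyne carbon. Two bonds form, C6-C11 and C9-C4.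

The forecaster argued that the trifluoromethyl group would pull density from the ring and help the step along. The forecaster judged that the methyl group of partner B would be a mild donor. It reasoned that partner B would otherwise be unactivated. The forecaster guessed a height for the barrier above the complex of the partners from these two groups. On the geometry the forecaster reasoned that C9-C4 would be the shorter new bond because the methyl group should push density toward C4. It reasoned that the end of the alkyne with no substituent would approach C9 most easily. The forecaster assumed that substituents at both ends of C6-C11 would keep that bond long. The forecaster guessed a separate length for each of the two bonds. The forecaster concluded that the transition state would be early because the step should run strongly downhill and the forming bonds should still be long.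

Now we clear a corner of the board for the calculation. Unless something else is named, an energy here is an electronic energy with zero-point energy at PBE0-D3(BJ)/def2-TZVP on geometries from B3LYP-D3(BJ)/def2-SVP in the gas phase and a barrier is counted from the complex of the two partners. We start with the step as a whole, which comes to a -34.5 kcal/mol reaction energy at PBE0-D3(BJ)/def2-TZVP//B3LYP-D3(BJ)/def2-SVP in the gas phase, in electronic energy with zero-point energy, between the minima at the two ends of the path. Then we ask what the climb is made of, with one bill for bending each partner and one credit for their contact. The 18.3 kcal/mol of electronic energy to distort partner A, the 11.8 kcal/mol of electronic energy to distort partner B and the electronic interaction energy of -17.4 kcal/mol between them add up to the barrier of 12.7 kcal/mol in electronic energy above the separated molecules at B3LYP-D3(BJ)/def2-SVP in the gas phase. The electronic distortion energy of partner B at B3LYP-D3(BJ)/def2-SVP in the gas phase, 11.8 kcal/mol, is smaller than that of partner A, 18.3 kcal/mol. The height we came for is a barrier of 17.2 kcal/mol at PBE0-D3(BJ)/def2-TZVP//B3LYP-D3(BJ)/def2-SVP in the gas phase, in electronic energy with zero-point energy, above the complex of the two partners. The blind forecast of 22.0 kcal/mol for the barrier in electronic energy with zero-point energy above the complex of the two partners at PBE0-D3(BJ)/def2-TZVP//B3LYP-D3(BJ)/def2-SVP in the gas phase proved 4.8 kcal/mol too high.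

Now we go to the saddle point and take the two new bonds one at a time. We begin with the bond at the carbon that bears the aryl group. The optimised structure has C6-C11 at 2.45 Å at the transition state. The forecast of 2.38 Å for C6-C11 proved 0.07 Å too short, which counts as a hit. The other new bond closes at the carbon that bears the hydrogen. Here the structure shows C9-C4 at 2.00 Å. The forecast of 2.20 Å for C9-C4 proved 0.20 Å too long. For scale we set beside these C6-C11 at 1.51 Å at the product end of the path and C9-C4 at 1.49 Å.

Next we turn from lengths to bond orders. Bond orders are Wiberg bond orders in the IAO basis and charges are IAO charges, at B3LYP-D3(BJ)/def2-SVP. Reading the drawing again, N10-N3 and N5-N7 each gain double-bond character in the product. C6-N10, C6-N5, N3-C9 and N7-C9 each drop to a single bond. C11-C4 goes from a triple bond to a double bond. At C6 we have C6-N10 with a bond order of 1.25 at the transition state and C6-N5 with a bond order of 1.25. At C9 stand N3-C9 with a bond order of 1.21 and N7-C9 with a bond order of 1.21. Between the nitrogens stand N10-N3 with a bond order of 1.60 and N5-N7 with a bond order of 1.60. Along the alkyne we find C11-C4 with a bond order of 2.44.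

Now the two new bonds themselves. The bond order of C6-C11 at the transition state, 0.22, is smaller than that of C9-C4, 0.42. C6-C11 has made 22% of its change in bond order at the transition state, and C9-C4 has made 40% of its change in bond order. On average the two forming bonds stand at 31% of their change in bond order. Along the path the bonds change in one stage, with a synchronicity of 0.71 at the transition state. How far along the path does the saddle point stand? The blind forecast that the transition state would be early holds: the transition state is early.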